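Step for my notes: `C[N:6]=[N+:1]=[N-:4].Fc1cc(F)cc(C[C:3]#[CH:8])c1>>C[n:6]1[n:1][n:4][c:3](Cc2cc(F)cc(F)c2)[cH:8]1`. As drawn, from left to right, this step is a 1,3-dipolar cycloaddition of an azide to an alkyne.

A methyl group sits on N6, the substituted end of the azide `C[N:6]=[N+:1]=[N-:4]`. The other end, N4, bears no substituent and is drawn with the formal negative charge, while the central N1 is drawn with the formal positive charge. The two ends of the alkyne `Fc1cc(F)cc(C[C:3]#[CH:8])c1` differ as well. C8 is the terminal carbon and bears one hydrogen. C3 is the internal carbon and bears a methylene group, which links it to a phenyl ring with two fluorines, each meta to the methylene carbon. Two bonds form, each joining an end of the azide to an end of the alkyne: N6-C8 and N4-C3. This pairing puts the methyl-bearing nitrogen on the hydrogen-bearing carbon, and the unsubstituted nitrogen on the carbon with the methylene group. No bond is drawn as breaking. C8-C3, drawn triple in the alkyne, and N6-N1 and N1-N4, drawn double in the azide, end up as bonds of the five-membered ring of `C[n:6]1[n:1][n:4][c:3](Cc2cc(F)cc(F)c2)[cH:8]1`. The product as drawn has no formal charges.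

Every barrier here is an electronic energy at B3LYP-D3(BJ)/def2-SVP; a barrier is counted from the separated molecules; the structures are the gas-phase ones throughout, and a solvent model is laid on them in single-point calculations. For this step a barrier of 14.3 kcal/mol in the gas phase stands beside one of 16.4 kcal/mol in a conductor-like polarizable continuum model of acetonitrile, and the shift is +2.1 kcal/mol. With 486 steps of this class counted, the shifts centre on a median of +2.0 kcal/mol, with eight of ten inside +1.0 kcal/mol to +3.1 kcal/mol; this step belongs to those counted and lies within that span. Should a further step of the class come up, to get the barrier in the conductor-like model of acetonitrile, add 2.0 kcal/mol to the one in the gas phase, the margin being 1.1 kcal/mol, the farthest that the span runs from its median; the margin speaks of the shift alone and leaves open whether the continuum model is right; at 1.1 kcal/mol the margin is over half of the median's 2.0 kcal/mol: the rule says which way the barrier shifts rather than how far. Worked through for this step, 14.3 kcal/mol plus 2.0 kcal/mol equals 16.3 kcal/mol; the barrier computed in the conductor-like model of acetonitrile is 16.4 kcal/mol; the gap, 0.1 kcal/mol, lies inside the margin; without the 2.0 kcal/mol of the rule the gap is 2.1 kcal/mol.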